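Three groups stand at the reacting atoms of `C=[C:9]1O[N:7]=[C:6](N)[N:2]1C>>C=[C:9]1O[N:7]1/[C:6](N)=[N:2]/C`: C9 carries a methylene end through a double bond, C6 carries an amino group, and N2 carries a methyl group. The bonds that change in this step: a carbon-nitrogen bond forms, a carbon-nitrogen bond breaks, a carbon-nitrogen single bond becomes a double bond and a carbon-nitrogen double bond becomes a single bond; the members of its class, steps that start from one molecule, drawn from two public data sets and recomputed here, share this pattern. The sorting looks at the changing bonds and at which of them share an atom, at nothing beyond in the molecule; the members hold up to 9 non-hydrogen atoms. The reactant is a neutral five-membered ring that runs from C9 through the oxygen to N7, on to C6 and N2, and back to C9; its one ring double bond joins N7 and C6. N7 bears no substituent, and its two neighbours are the oxygen and C6. N2 is bonded to three carbons: C9, C6 and the methyl carbon. In the step, the new bond C9-N7 forms and N2-C9 breaks. N2-C6 rises to a double bond, and C6-N7 drops to a single bond. At the saddle point the reacting atoms C9, N7, C6 and N2 form a ring of four atoms. The product holds a new three-membered ring of C9, the oxygen and N7. N7 now bears C6 outside that ring, C6 bears the amino group and a double bond to N2, and N2 now bears the methyl group and C6 alone. The geometries come from B3LYP-D3(BJ)/def2-SVP; the barriers, electronic energies in the gas phase, count from the minimum at the reactant end of the path. This step's barrier is 83.2 kcal/mol at M06-2X/def2-TZVP and 81.5 kcal/mol at ωB97M-V/def2-TZVP: it moves by -1.7 kcal/mol. Eight of ten of the 83 steps of its class computed alike show a move between -2.7 kcal/mol and -1.2 kcal/mol, with a median of -1.7 kcal/mol: this step lies inside that span. The barrier at ωB97M-V/def2-TZVP of a next step computed alike is estimated by its barrier at M06-2X/def2-TZVP with the class's median added, give or take 1.0 kcal/mol: eight of ten or more of the counted steps lay inside. This step's own barriers, 83.2 kcal/mol at M06-2X/def2-TZVP and 81.5 kcal/mol at ωB97M-V/def2-TZVP, differ by 1.7 kcal/mol; once the median is added the distance is 0.0 kcal/mol (the sum: 81.5 kcal/mol): within the allowance. This step is itself among the 83 steps counted.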